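How high is the barrier for this step, and how long are the two changing bonds at its transition state?

Good question, and a forecast made blind gives us a way in. The forecaster could see the structures, the bonds that change and what was asked; it could see no number from the calculation. Here is the step as drawn: `c1(ccc(cc1N(CC)c1ccc(C#N)[c:9]([Cl:7])c1)-n1cccn1)C.c1cc[n-:5]n1>>c1(C#N)ccc(N(CC)c2c(C)ccc(-n3nccc3)c2)c[c:9]1-[n:5]1nccc1.[Cl-:7]`. What happens here is an attack by an anionic nucleophile at a halogen-bearing aromatic carbon. Look at the left side. C9 bears Cl7, and N5 of the pyrazolide carries the negative charge. On the right, C9-N5 is the new bond and C9-Cl7 is lost, which leaves chloride.

Now follow the forecaster's thinking. The forecaster reasoned that the cyano group beside C9 could take up negative charge from the ring. It thought the chlorine would add a little further pull. The forecaster argued that the amino nitrogen would weaken this help by feeding density into the same acceptor. It judged the pyrazolide to be a fairly stabilised nucleophile, though a bare anion in the gas phase. From all this one would expect the new bond at the transition state to be well developed but long. The forecaster expected the carbon-chlorine bond to be stretched there. It reasoned that disturbing the aromatic ring at C9 should cost energy, and it expected the initial attraction of the partners to give no discount on the barrier.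

Now to the calculation. The source of energies and geometries is OrbMol v2, which is a neural network potential. Barriers start from the complex of both partners, in gas-phase electronic energy. The climb for this step comes out as a 25.1 kcal/mol barrier. The blind guess of 19.0 kcal/mol for the barrier lies 6.1 kcal/mol under the calculated value. For the step as a whole, the calculation also has a -25.1 kcal/mol reaction energy between the minima at either end, where the products stay together as one complex. Just one starting arrangement and conformer of the partners was followed.

Next, the bonds themselves, with one definition to keep in mind. Bond orders (Wiberg) and charges were taken from GFN2-xTB. Look at the two partners as wholes: the pyrazolide has given up electron density at the transition state, and the substrate has taken up electron density at the transition state. Take the forming bond C9-N5. Between N5 and C9 the computed structure has a bond order of 0.42 for C9-N5 at the saddle and a C9-N5 distance of 1.93 Å at the saddle. The forecast of 1.85 Å for C9-N5 is 0.08 Å shorter than the calculated value. For comparison, the right side of the drawing gives C9-N5 measuring 1.41 Å at the path's end.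

The bond to chlorine has its own pictures, and the left side of the drawing gives a C9-Cl7 separation of 1.74 Å at the path's reactant end. Next come a bond order of 0.91 for C9-Cl7 at the saddle and a C9-Cl7 distance of 1.78 Å at the saddle. The guess of 2.07 Å for C9-Cl7 is 0.29 Å longer than the calculated value. The potential was fitted to ωB97M-V in def2-TZVPD. To match DFT on steps of this kind, the energy of the saddle point was lowered by three tenths of a kcal/mol.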